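Which groups sit at the reacting atoms? In `COC/[CH:8]=[CH:4]/[CH+][CH:1]=[CH2:9]>>COC[C@H:8]1[CH2:9][CH+:1]C=[CH:4]1`, C8 carries a methoxymethyl group and one hydrogen, while C9 is a methylene end with two hydrogens. C4 and C1 each carry one hydrogen and no substituent.

The step drawn here, read from left to right, is a 4 pi electrocyclic ring closure of a pentadienyl cation.

How is the chain built as drawn? Five carbons run in a line: C9, C1, an unlabelled carbon, C4 and C8. C9-C1 is a double bond at one end of the line, and C4-C8 is a double bond at the other. The unlabelled carbon between C1 and C4 bears one hydrogen and the formal positive charge. The double bond C4-C8 is drawn trans, with the methoxymethyl group and the cationic carbon on opposite sides of it. The ether oxygen stands one carbon away from C8, with its methyl group beyond it, and no bond to that oxygen is among the changes.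

Which bonds change, and between which atoms? The two ends of the line are joined: C9-C8 forms. C9-C1 drops to a single bond, and C4-C8 drops to a single bond. No bond breaks.

What is new in the product? `COC[C@@H:8]1[CH:4]=C[CH+:1][CH2:9]1` is a five-membered carbocycle. C8 is now a stereocentre in the ring, bearing the methoxymethyl group and one hydrogen, and C9 is a ring methylene. The formal positive charge is drawn on C1, and C4 has a double bond to the unlabelled carbon.

Counted from the reactant at its lowest located minimum: electronic energies, gas phase, geometries from B3LYP-D3(BJ)/def2-SVP throughout.

Between B3LYP/def2-SVP and B3LYP-D3(BJ)/def2-SVP this step's barrier moves by -2.4 kcal/mol: from 16.6 kcal/mol to 14.2 kcal/mol.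

Over 39 steps of the class, computed alike, that change has a median of -1.1 kcal/mol; its middle eight tenths run from -2.4 kcal/mol to -0.2 kcal/mol: this step lies at the lower edge of that span.

What to allow for on a next step of this class computed alike: 1.3 kcal/mol around the barrier at B3LYP/def2-SVP with the class's median added, as in eight of ten or more of these steps.

Tried on this step: 15.5 kcal/mol expected, 14.2 kcal/mol found at B3LYP-D3(BJ)/def2-SVP: off by 1.3 kcal/mol, inside the allowance.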